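Student: How high is the climb when this diazo compound joins this alkyne, and where on the path does the top lie?

Tutor: We begin at the reactant end of the path, with both molecules as drawn and every atom that matters named by its label. The diazo compound is `CC[CH:6]=[N+:4]=[N-:1]`. Its C6 carries an ethyl group and one hydrogen and is doubly bonded to N4, which is doubly bonded to the terminal N1; N4 bears the formal plus charge and N1 the formal minus charge. The alkyne is `C[C:8]#[C:7]c1ncco1`. Its C7 and C8 share the triple bond; C8 carries a methyl group, and C7 carries a five-membered ring that holds one oxygen and one nitrogen. That ring is drawn alike on both sides of the arrow. The whole reaction is `CC[CH:6]=[N+:4]=[N-:1].C[C:8]#[C:7]c1ncco1>>CC[C@@H:6]1[N:4]=[N:1][C:8](C)=[C:7]1c1ncco1`. As drawn, from left to right, this step is a 1,3-dipolar cycloaddition of a diazo compound to an alkyne.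

Compare the two sides atom by atom. Two bonds form, C6-C7 and N1-C8, and they close a new ring of five atoms: C6, N4, N1, C8 and C7. So the carbon with the ethyl group binds the alkyne carbon with the ring, and the terminal nitrogen binds the alkyne carbon with the methyl group. C6-N4 drops to a single bond. C7-C8 is drawn as a double bond in `CC[C@@H:6]1[N:4]=[N:1][C:8](C)=[C:7]1c1ncco1`, and C6 there has four neighbours: its ethyl group, its hydrogen, N4 and C7. The drawing leaves open the height of the climb, the place of its top, and how far the two new bonds have come there.

For the numbers we need two conventions. Here the level is B3LYP-D3(BJ)/def2-SVP in the gas phase, energies are told in electronic energy and a barrier is measured from the complex of the two partners, save where something else is named. The bond orders are of Wiberg's kind, in the IAO basis and the charges are IAO charges.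

Now look at the pairs C6 with C7 and N1 with C8. At 25% of the stretch of the path in which the bonds change, the electronic energy at B3LYP-D3(BJ)/def2-SVP in the gas phase is 12.8 kcal/mol above the complex of the two partners, with C6-C7 at 2.40 Å (bond order 0.17), N1-C8 at 2.45 Å (0.15).

Where does the transition state lie? 33% of the stretch of the path in which the bonds change lies before the transition state.

How high is it? In the calculation the climb comes out as a 13.6 kcal/mol barrier in electronic energy above the complex of the two partners at B3LYP-D3(BJ)/def2-SVP in the gas phase, beside a 14.6 kcal/mol barrier in electronic energy above the complex of the two partners at ωB97M-V/def2-TZVP//B3LYP-D3(BJ)/def2-SVP in the gas phase.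

How far have the two forming bonds come there? At the transition state the two forming bonds stand, on average, at 24% of their change in bond order; under 40% counts as early and over 60% as late, so it is early; the per cent of the stretch measures something else, the place on the way. Along the path the bonds change in one stage.

Look once more at the atoms of the two new bonds, C6 with C7 and N1 with C8. At 98% of the stretch of the path in which the bonds change, the electronic energy at B3LYP-D3(BJ)/def2-SVP in the gas phase is 40.1 kcal/mol below the complex of the two partners, with C6-C7 at 1.57 Å (bond order 0.96), N1-C8 at 1.55 Å (1.00). From the point at 98% of that stretch the energy has 13.9 kcal/mol yet to fall to the minimum at the product end of the path. The calculation gives a -54.0 kcal/mol reaction energy in electronic energy between the minima at the two ends of the path at B3LYP-D3(BJ)/def2-SVP in the gas phase.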